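Notes to self on this one step.

What the forecaster could see: the structures, the bonds that change, the level, the medium and what was asked. What it could not see: any number from the calculation.

The reaction as drawn: `[CH:3](=[CH2:8])C(=O)NC1(CC1)COc1cccc2c1cc([nH]2)-c1c2ccc(C(F)F)cc2[nH]n1.C[N:9]([CH2:1])C>>c1c2c(OCC3(CC3)NC(=O)[CH:3][CH2:8][CH2:1][N:9](C)C)cccc2[nH]c1-c1c2c(cc(C(F)F)cc2)[nH]n1`.

The drawing shows an addition of a carbon radical at the methylene end of an alkene that bears a carbonyl group.

Reading the drawing: C1 carries N9, and N9 carries two methyl groups. C3 and C8 are the alkene carbons. C8 is the methylene end, and C3 stands on the amide carbonyl. C8-C1 forms between the two partners.

The forecaster reasoned that the lone pair on N9 would feed the singly occupied orbital on C1 and make that radical strongly nucleophilic. It reasoned that the alkene would be moderately electron-poor, so it expected a good polar match. The forecaster judged that attack at C8 would meet almost no hindrance. It expected the distant ring portions to act as spectators.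

The forecaster expected a clearly exothermic step because a carbon-carbon sigma bond would replace a pi bond and the new radical would be delocalised. It concluded that the transition state should be early, with a long forming bond. The forecaster thought the lost nitrogen stabilisation of the radical would cost a little, and it reasoned that polar assistance would offset much of this.

It expected the electronic barrier from separated partners to be very small. The forecaster reasoned that the bound partners would have to give up part of their binding to reorient, and that this would add to the barrier. It expected a further free energy correction from tightening soft modes.

Now the calculation. Before any energy, the convention: numbers mean gas-phase free energy (298 K and 1 atm, Grimme's treatment of low modes), measured from the partners' complex.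

Structures and energies were computed with the neural network potential OrbMol v2.

For the overall step there is a reaction energy of -11.8 kcal/mol from one end of the path to the other. The saddle point gives the step a 7.3 kcal/mol barrier. The blind forecast of 7.0 kcal/mol for the barrier lies 0.3 kcal/mol under the calculated value. A single arrangement and conformer of the partners was followed, and a lower one may exist.

Geometry next. For the alkene carbons, the optimised structures have C8-C3 of length 1.32 Å at the path's reactant end, C8-C3 measuring 1.35 Å in the transition state and C8-C3 measuring 1.48 Å at the path's product end. On the nitrogen side, the calculation yields N9-C1 measuring 1.37 Å at the path's reactant end, N9-C1 measuring 1.36 Å in the transition structure and N9-C1 measuring 1.45 Å in the path's last minimum.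

Then the new bond, with C8-C1 measuring 1.56 Å at the product end of the path. The length that counts here is C8-C1 measuring 2.44 Å in the transition structure. The guess of 2.38 Å for C8-C1 is 0.06 Å shorter than the calculated value. The potential approximates ωB97M-V in def2-TZVPD.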